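On the left of the board we draw `C=C[N@@+:2]1(O)[C-:6]=[N:10]1`, the start of the first reaction, and on the right `[H]/[N:13]=[C:9](C=O)/[C:4](N)=[CH:12]\[NH2:5]`, the start of the second reaction. Let us take the left-hand structure atom by atom. It holds a three-membered ring made of N2, C6 and N10. N2 has four bonds to other atoms: two into the ring, one to a vinyl group and one to a hydroxy group. That nitrogen carries a formal plus charge. C6 carries a formal minus charge, and it is joined to N10 by a double bond. Neither C6 nor N10 bears a hydrogen, and every hydrogen of this molecule sits on the vinyl group or on the hydroxy oxygen.

Now the right-hand structure, which is an open chain. Its backbone runs from N13 through C9 and C4 to C12 and on to N5. N13 is an imine nitrogen with its own hydrogen, double-bonded to C9. C9 also bears a formyl group. C4 bears an amino group and is double-bonded to C12. C12 carries a hydrogen, and N5, at the other end of the chain, is an amino nitrogen. H5 is one of the hydrogens on N5. We find formal charges nowhere in this drawing.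

What happens on the left? The ring opens. N2-N10 breaks, and we arrive at the product `C=C[N:2](O)[C:6]#[N:10]`. All three ring atoms are reacting atoms, and in the product they stand in a row, with C6 between N2 and N10. C6-N10 rises to a triple bond. So the ring is gone, both formal charges are gone, and a cyano group stands on N2. That nitrogen is now neutral, with three bonds, to the vinyl group, the hydroxy group and the cyano group. The vinyl and hydroxy groups are drawn alike on both sides of the arrow.

On the right, a hydrogen moves along the chain. N5-H5 breaks and N13-H5 forms, with H5 going from the amino nitrogen at one end to the imine nitrogen at the other. The heavy atoms keep their sequence, and the double bonds shift along the backbone. N5-C12 rises to a double bond. C4-C12 drops to a single bond. C9-N13 drops to a single bond. We write the result as `[H]/[N:5]=[CH:12]/[C:4](N)=[C:9](/C=O)[NH2:13]`. The two central carbons of the chain are joined by a double bond in this product. N5 is now the imine nitrogen, and N13 is now an amino nitrogen on C9, so the imine and the amino group have traded ends of the chain. The formyl group and the amino group on the central carbons are drawn alike on both sides.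

Let us stand back and look across the board. Each reaction gives up one bond at a nitrogen atom, and each ends with a new multiple bond from carbon to nitrogen. Both products are drawn with formal charges nowhere. The contrasts are many. The left-hand start is a charged ring with a bond between two nitrogens, and the right-hand start is an uncharged open chain with a formyl group. The oxygen on the left sits in a hydroxy group, on a ring atom, and the oxygen on the right sits in a carbonyl group, on a side branch. Reading across the two drawings, we note that one or more of the bonds that form or break in the second reaction end at a hydrogen atom, in the first reaction none does; both start from one molecule and end as one; the two are paired because their electronic barriers lie within 5.0 kcal/mol, their heavy atoms within three, they share no molecule and are not of one class.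

The level is ωB97M-V/def2-TZVP on geometries from B3LYP-D3(BJ)/def2-SVP in the gas phase throughout; each barrier is counted from the minimum at the reactant end of the path. A frequency calculation at B3LYP-D3(BJ)/def2-SVP gives the zero-point and thermal terms; the temperature is 298.15 K.

From electronic energy to free energy, the first reaction's barrier in kcal/mol reads 13.9 (electronic energy), 12.8 (zero-point energy added), 12.8 (enthalpy), 12.7 (free energy, harmonic, 1 atm), 12.7 (free energy, low modes after Grimme, 1 M).

The barrier of the second reaction, kind by kind, in kcal/mol: 9.8 (electronic energy), 7.0 (with zero-point energy), 6.6 (enthalpy), 7.6 (free energy, harmonic, 1 atm), 7.5 (free energy, low modes after Grimme, 1 M).

From 1 atm to 1 M neither free-energy barrier moves: in each reaction one species becomes one saddle point. What is left of the last step once the standard state is set aside, 0.0 in the first reaction and -0.1 kcal/mol in the second, is the low modes' treatment after Grimme.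

The first reaction's barrier is the higher in both: by 4.1 kcal/mol in electronic energy and by 5.2 kcal/mol in free energy (low modes after Grimme, 1 M), a gap wider by 1.1 kcal/mol. Step by step, the first reaction's barrier less the second's changes by +1.7 with zero-point energy, by +0.4 on the way to enthalpy, by -1.1 on the way to free energy and by +0.1 kcal/mol in the last step; a plus raises the first reaction's barrier against the second's. Of the four steps zero-point energy moves the gap most; among pairs of this kind (a hydrogen at the changing bonds in one reaction alone; both from one molecule to one) chosen as this one is, computed alike, in which one step leads at all, it is that step in 74 of every 100; zero-point energy and the step to free energy pull against each other. With zero-point energy the second reaction's barrier changes by -2.8 and the first reaction's by -1.1 kcal/mol: the lower step is the second reaction's.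

On the board, N5-H5 of the second reaction sits on the amino nitrogen at the end of the chain, next to C12, and it is the bond that breaks. The drawings show four bonds to hydrogen at the start of the first reaction and seven at the start of the second. The first reaction has four modes above 2,500 cm-1 in the reactant and four at the saddle point; the second has seven and six; in both the first count equals the number of bonds to hydrogen atoms; the second reaction has one such mode fewer at its saddle point and one bond to hydrogen that breaks, N5-H5; the first reaction has none fewer and none that breaks. Of the two zero-point steps the modes above 2,500 cm-1 give -0.1 in the first reaction and -4.7 kcal/mol in the second, the lower in the second reaction; all other modes together give -1.0 in the first and +1.9 kcal/mol in the second. In this pair, as in 79 of 100 of its kind, the lower zero-point step is that of the reaction with a hydrogen among the atoms whose bonds form or break; here every pair of the kind is counted, whichever step leads, and only the two zero-point steps are compared. Stretches of bonds to hydrogen make up the modes above 2,500 cm-1; the second reaction's saddle point has one such stretch fewer than the reactant, that of the bond to hydrogen that breaks, and that stretch's zero-point energy comes off the barrier; of the gap of 4.6 kcal/mol that the modes above 2,500 cm-1 put between the two zero-point steps, all other modes together close 2.9 kcal/mol again.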